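The carbamoyl member: `NC(=O)[CH2:6][CH2:1][O:3][CH:4]=[O:5]>>NC(=O)[CH:6]=[CH2:1].[O:3]=[CH:4][OH:5]`

The 4-(methoxycarbonyl)phenyl member: `COC(=O)c1ccc([CH2:6][CH2:1][O:3][CH:4]=[O:5])cc1>>COC(=O)c1ccc([CH:6]=[CH2:1])cc1.[O:3]=[CH:4][OH:5]`

Each of the two reactions drawn here, read from left to right, is an ester pyrolysis (syn elimination of an acid from a carboxylic or carbonic ester).

Both reactions share one reacting core, a formate ester. The formyl carbon C4 bears the carbonyl oxygen O5 and is joined through the ester oxygen O3 to the methylene carbon C1; C1 is bonded to C6, and C6 carries the hydrogen H6. These six atoms are the reacting atoms in each reactant. The reactant of the carbamoyl member is a primary amide whose carbon chain ends in this formate ester. The reactant of the 4-(methoxycarbonyl)phenyl member is a methyl benzoate that carries the same formate-bearing chain on its benzene ring, para to the ester group. In each reaction H6-O5 forms, while H6-C6 and C1-O3 break. C6-C1 rises to a double bond, O3-C4 rises to a double bond, and C4-O5 drops to a single bond. The one group that differs stands on C6, an atom that loses its bond to H6. In the carbamoyl member, C6 is bonded directly to the amide carbonyl carbon. In the 4-(methoxycarbonyl)phenyl member, C6 is bonded directly to a ring carbon, and the methoxycarbonyl group lies further off, at the para position of that ring. The carbamoyl member gives acrylamide, and the 4-(methoxycarbonyl)phenyl member gives methyl para-vinylbenzoate, with C1 as a methylene end in each. The second product of each reaction is formic acid, built from O3, C4, O5 and H6.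

For either member a barrier is the height above the reactant at its lowest located minimum; at 1.0 kcal/mol or less a gap counts as too close to call; all barriers here are electronic energies in the gas phase; each structure is the one optimised at B3LYP-D3(BJ)/def2-SVP, whatever the level of its energy.

At M06-2X/def2-TZVP, the carbamoyl member has a barrier of 47.9 kcal/mol and the 4-(methoxycarbonyl)phenyl member one of 51.3 kcal/mol; between the two lies a gap of 3.4 kcal/mol, the carbamoyl member being the lower.

At ωB97M-V/def2-TZVP the calculation gives 46.0 kcal/mol for the carbamoyl member and 49.8 kcal/mol for the 4-(methoxycarbonyl)phenyl member, a gap of 3.8 kcal/mol with the carbamoyl member as the lower.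

The change from M06-2X/def2-TZVP to ωB97M-V/def2-TZVP moves the carbamoyl member's barrier by -1.9 kcal/mol and the 4-(methoxycarbonyl)phenyl member's by -1.5 kcal/mol; taken as the 4-(methoxycarbonyl)phenyl member's barrier less the carbamoyl member's, the gap is +3.4 kcal/mol at M06-2X/def2-TZVP and +3.8 kcal/mol at ωB97M-V/def2-TZVP, a move of 0.4 kcal/mol.

Over 154 counted pairs, made of 164 reactions of this class, the sizes of the moves have these medians: 2.5 kcal/mol for a barrier, 0.3 kcal/mol for a gap; for eight of ten gaps the move is 0.8 kcal/mol or less; of the 100 pairs whose gap is called at M06-2X/def2-TZVP, the order at ωB97M-V/def2-TZVP is the same in 98, the reverse in none and too close to call in 2; the count takes in this pair too.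

As for a further pair of this class, the gap at ωB97M-V/def2-TZVP is usually found within 0.8 kcal/mol of the gap at M06-2X/def2-TZVP; a barrier by itself moves by 2.5 kcal/mol in the median, at least twice as far as a gap (0.3 kcal/mol); how true either level is lies outside these numbers.

This pair's own move of the gap, 0.4 kcal/mol, lies within the 0.8 kcal/mol that covers eight cases of ten; the pair's order holds: the carbamoyl member has the lower barrier at M06-2X/def2-TZVP and at ωB97M-V/def2-TZVP.

How often such an estimate holds was counted on some computed cases of the class; for further cases it may hold less often.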